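The bonds to be made and broken are read off the drawn reaction, `C[S@@+:4]([CH2:6][C:3](N1CCCC1)=[CH2:2])[CH2-:8]>>C[S:4][CH2:8][CH2:2][C:3](N1CCCC1)=[CH2:6]`: a new bond C2-C8 forms, and C6-S4 breaks. As drawn, from left to right, this step is a [2,3]-sigmatropic rearrangement of an allylic sulfonium or ammonium ylide. The reactant is a sulfonium ylide. S4 bears the formal positive charge and carries three carbon substituents: a methyl group, the methylene C6 and the carbanionic methylene C8, which bears the formal negative charge. S4 is drawn as a stereocentre. C6 links S4 to C3, an alkene carbon that holds the nitrogen of a pyrrolidine ring and is double-bonded to the terminal methylene C2; this part of the reactant is an enamine. The five reacting atoms C2, C3, C6, S4 and C8 form the ring of the transition state. The product is a neutral thioether and again an enamine. Its S4 has two carbon substituents, the methyl group and C8, and bears neither a formal charge nor a stereo mark. From S4 the chain runs through C8 and C2 to C3. C2-C3 drops to a single bond, and C3-C6 rises to a double bond, with C6 as the terminal methylene of the product's alkene. All energies are electronic energies in the gas phase; the geometries come from B3LYP-D3(BJ)/def2-SVP and stay the same at both levels; reaction energies are differences between the reactant and the product, each at its lowest located minimum. At B3LYP-D3(BJ)/def2-SVP this step's reaction energy is -55.7 kcal/mol; at B3LYP-D3(BJ)/def2-TZVP it is -49.0 kcal/mol: a shift of +6.7 kcal/mol. In this class, with 67 steps counted, the median shift is +5.5 kcal/mol and eight of ten fall between +1.5 kcal/mol and +6.6 kcal/mol; this step, one of those counted, lies over that span. For a further step of this class, the class's rule gives that step's reaction energy at B3LYP-D3(BJ)/def2-TZVP as the one at B3LYP-D3(BJ)/def2-SVP plus 5.5 kcal/mol, usually to within 4.0 kcal/mol, as far as that span reaches from the median; such a margin covers the move from one level to the other and says nothing of the error left at the second; 4.0 kcal/mol of margin on a median of 5.5 kcal/mol is more than half: what carries to a further step is the direction of the shift more than its size. Worked on this step, -55.7 kcal/mol plus 5.5 kcal/mol makes -50.2 kcal/mol; at B3LYP-D3(BJ)/def2-TZVP the calculation gives -49.0 kcal/mol, 1.2 kcal/mol away, inside the margin; without the median shift the two values lie 6.7 kcal/mol apart; a step beyond the span's end nearer the median can still lie inside the margin, which is the span's longer side.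

How often such an estimate holds was counted on some computed cases of the class; for further cases it may hold less often.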